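Let us start with what the drawing shows. The reactant `C[C@:9]1(c2c(F)c(F)c(F)c(F)c2F)[CH2:7][C:1](=O)[O:8]1` is a four-membered lactone. In the ring, C9 is bonded to O8 and to the methylene carbon C7. C7 is bonded to the carbonyl carbon C1, and C1 is bonded back to O8. C9 also carries a methyl group and a pentafluorophenyl group, while C7 carries only hydrogens.

A ring like this can be cut across in two ways. On the loss of carbon dioxide path, C7-C1 breaks and C9-O8 breaks, which leaves the alkene `[CH2:7]=[C:9](C)c1c(F)c(F)c(F)c(F)c1F` and `O=[C:1]=[O:8]`. On the loss of a ketene path, C7-C9 breaks and O8-C1 breaks, which leaves the ketone `CC(=O)c1c(F)c(F)c(F)c(F)c1F` and `C=C=O`. We write both on the board: `C[C@:9]1(c2c(F)c(F)c(F)c(F)c2F)[CH2:7][C:1](=O)[O:8]1>>C[C:9](c1c(F)c(F)c(F)c(F)c1F)=[CH2:7].O=[C:1]=[O:8]` and `C[C@:9]1(c2c(F)c(F)c(F)c(F)c2F)[CH2:7][C:1](=O)[O:8]1>>C[C:9](c1c(F)c(F)c(F)c(F)c1F)=[O:8].O=[C:1]=[CH2:7]`.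

Before any numbers, we note what a forecaster made of the bare structures. The forecaster argued that carbon dioxide is a much more stable departing fragment than a ketene. It reasoned that cycloreversions of this kind should feel the stability of the fragment being released. The forecaster pictured positive character growing at C9 as its bond to oxygen stretches, and it thought that the methyl and aryl groups there would help to carry it. The fluorinated ring was expected to blunt that help, but the forecaster judged that this would not reverse the ordering. For the ketene path the forecaster thought that the substituents on C9 would offer no comparable support. The forecaster expected that the loss of carbon dioxide would have the lower barrier, with a clear gap to the other.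

A word on conventions for us all: barriers are counted from the reactant at its lowest located minimum; unless something else is named they are given in electronic energy, in the gas phase, at ωB97M-V/def2-TZVP//B3LYP-D3(BJ)/def2-SVP. On the ordering, the blind forecast that the loss of carbon dioxide path would have the lower barrier holds: the barrier in electronic energy above the reactant at its lowest located minimum at ωB97M-V/def2-TZVP//B3LYP-D3(BJ)/def2-SVP in the gas phase on the loss of carbon dioxide path, 40.5 kcal/mol, is lower than that on the loss of a ketene path, 55.7 kcal/mol. As for the size of the separation, the blind forecast of 10.0 kcal/mol for the gap by which the loss of carbon dioxide path would lie below the other, both barriers taken in electronic energy above the reactant at its lowest located minimum at ωB97M-V/def2-TZVP//B3LYP-D3(BJ)/def2-SVP in the gas phase, came out 5.2 kcal/mol too small.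

Now we walk each path to its saddle point. The optimised structure for the one shows C7-C1 at 1.73 Å and C9-O8 at 2.22 Å at the transition state of the loss of carbon dioxide path. The other has C7-C9 at 2.36 Å and O8-C1 at 1.66 Å at the transition state of the loss of a ketene path. To speak of progress we need a definition: by bond order is meant the Wiberg bond order in the IAO basis, at B3LYP-D3(BJ)/def2-SVP. With that in hand, on average the two breaking bonds stand at 59% of their change in bond order at the transition state of the loss of carbon dioxide path, and at the transition state of the loss of carbon dioxide path, C7-C1 is less advanced than C9-O8. Turning to the rival, on average the two breaking bonds stand at 57% of their change in bond order at the transition state of the loss of a ketene path. Side by side, the mean share of their change in bond order that the two breaking bonds have made at the transition state of the loss of a ketene path, 57%, and that at the transition state of the loss of carbon dioxide path, 59%, are about the same. On where the saddle points lie along their paths, the transition state is central in both paths. How evenly do the bonds change in each? In the calculation, the synchronicity at the transition state of the loss of a ketene path, 0.82, is larger than that at the transition state of the loss of carbon dioxide path, 0.60.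

What about the two product sides? Here the reaction energy in electronic energy between the separate, relaxed molecules of the two sides at ωB97M-V/def2-TZVP//B3LYP-D3(BJ)/def2-SVP in the gas phase on the loss of carbon dioxide path, -9.6 kcal/mol, is lower than that on the loss of a ketene path, 29.2 kcal/mol. We can also look at the barriers at the level of the geometries themselves, where the barrier in electronic energy above the reactant at its lowest located minimum at B3LYP-D3(BJ)/def2-SVP in the gas phase on the loss of carbon dioxide path, 33.6 kcal/mol, is lower than that on the loss of a ketene path, 49.4 kcal/mol.

That brings us to the fork itself. From the common zero, the barrier in electronic energy above the reactant at its lowest located minimum at ωB97M-V/def2-TZVP//B3LYP-D3(BJ)/def2-SVP in the gas phase of the loss of carbon dioxide path lies 15.2 kcal/mol below that of the loss of a ketene path. We close the board with the computed outcome: the loss of carbon dioxide path is favoured over the loss of a ketene path, of the paths computed.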